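I begin with what the forecaster had. It saw the structures, the bonds that change, the level and the medium. It saw no computed number, neither a length nor an energy. I read the same drawing now.

Here is the step: `CC[n:6]1[n:2][c:1](-c2ccc(C(C)=O)cc2)[o:3][c:7]1=O>>CC[N-:6][N+:2]#[C:1]c1ccc(C(C)=O)cc1.O=[C:7]=[O:3]`. As drawn, from left to right, this step is a loss of carbon dioxide from a 1,3,4-oxadiazol-2(3H)-one to a nitrile imine.

The reactant holds a five-membered ring. C1 bears the aryl group with its para acetyl group. N6 bears the ethyl group. C7 carries the exocyclic carbonyl oxygen. O3 links C1 to C7, and N2 links C1 to N6. Two bonds break, C1-O3 and N6-C7. C7 leaves with O3 and the carbonyl oxygen as carbon dioxide. N6, N2 and C1 remain in the nitrile imine. In that product as drawn, C1 and N2 share a triple bond, and N6 carries the negative charge.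

Now the forecaster's reasoning. The forecaster reasoned that opening a conjugated ring would carry an intrinsic cost. It expected the aryl ring to help the product side without removing that cost. The forecaster concluded that this cost would set the barrier.

The forecaster reasoned that lone-pair delocalization from N6 into the carbonyl would strengthen N6-C7. It expected that bond to stretch less at the transition state. The ester-type C1-O3 bond should stretch further, since C1 would have to become triply bonded. Both bonds should end well elongated.

The forecaster thought the carbon dioxide fragment would gain little until it was nearly free. It reasoned that the dipole would find stabilization only once C1-N2 had contracted. The forecaster assumed an uphill electronic reaction energy, and it concluded that the transition state would be late.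

Now the calculation. The optimised saddle point carries a single imaginary frequency of 219i cm-1.

Take C1-O3. The path opens with C1-O3 measuring 1.36 Å at the reactant end of the path. Then comes C1-O3 measuring 2.47 Å at the transition state. The forecast of 1.95 Å for C1-O3 was 0.52 Å too short.

Now N6-C7. The calculation starts at N6-C7 measuring 1.38 Å at the reactant end of the path. The next figure is N6-C7 measuring 1.67 Å at the transition state. The forecast of 1.72 Å for N6-C7 was 0.05 Å too long, which counts as a hit.

I turn to the energy. What follows is electronic energy at ωB97X-D/def2-SVP on geometries from B3LYP-D3(BJ)/def2-SVP in the gas phase wherever nothing else is named, with each barrier counted from the minimum at the reactant end of the path. The climb comes out as a 62.1 kcal/mol barrier in electronic energy above the minimum at the reactant end of the path at ωB97X-D/def2-SVP//B3LYP-D3(BJ)/def2-SVP in the gas phase. The blind forecast of 38.0 kcal/mol for the barrier in electronic energy above the minimum at the reactant end of the path at ωB97X-D/def2-SVP//B3LYP-D3(BJ)/def2-SVP in the gas phase was 24.1 kcal/mol too low. Next comes a reaction energy of 51.1 kcal/mol in electronic energy between the minima at the two ends of the path at ωB97X-D/def2-SVP//B3LYP-D3(BJ)/def2-SVP in the gas phase.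

I still owe the look of the transition state. Charges are IAO charges and bond orders are Wiberg bond orders in the IAO basis, at B3LYP-D3(BJ)/def2-SVP. The bond order of N6-C7 at the transition state, 0.61, is larger than that of C1-O3, 0.12. In the ring I also find a bond order of 2.21 for C1-N2 at the transition state, a bond order of 1.58 for C7-O3 and a bond order of 1.27 for N2-N6.

The oxygen in the ring deserves a check. The path opens with O3 with a charge of -0.31 e at the reactant end of the path and reaches O3 with a charge of -0.53 e at the transition state.

Now the motion at the saddle. C1-O3 makes up 72% of the stretching of the two breaking bonds in the imaginary mode, and N6-C7 makes up 28% of the stretching of the two breaking bonds in the imaginary mode.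

How far has each breaking bond come? C1-O3 has covered 89% of the way to its product bond order at the transition state, while N6-C7 has covered 47% of the way to its product bond order. The two breaking bonds have made 68% of their change in bond order on average. The blind forecast that the transition state would be late holds: this is a late transition state. This step's reaction energy is better taken from ωB97M-V/def2-TZVP, which on the same geometries gives +49.0 kcal/mol.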